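Hydrogen member: `C[N+:2](=[CH2:5])[C-:9](C#N)[CH:6]=[O:3]>>C[N:2]1[CH2:5][O:3][CH:6]=[C:9]1C#N`. Isopropyl member: `CC(C)[C:6]([C-:9](C#N)[N+:2](C)=[CH2:5])=[O:3]>>CC(C)[C:6]1=[C:9](C#N)[N:2](C)[CH2:5][O:3]1`.

The pair shown is made of two reactions of a single class: each time, from left to right as drawn, a ring closure of an acyl azomethine ylide to a 4-oxazoline.

The single change between the two structures: C6 carries a hydrogen atom in the hydrogen member and an isopropyl group in the isopropyl member. On the left-hand side of each reaction stands an open-chain ylide. N2 bears the positive formal charge and is double-bonded to the methylene carbon C5. C9 bears the negative formal charge and is bonded to N2 and C6. C6 is a carbonyl carbon, double-bonded to O3. On the right-hand side stands a neutral five-membered ring, running N2, C5, O3, C6, C9 and back to N2. The right-hand side has one new bond: C5-O3 forms, and this closes the ring. No pair of atoms bonded on the left-hand side ends up unbonded on the right. N2-C5 drops to a single bond. C6-O3 drops to a single bond. C9-C6 rises to a double bond. The changed group sits directly on C6 on both sides, so it is on an atom whose bonds change, and that atom is bonded to O3, one end of the new bond. On the right-hand side, C6 is the ring carbon between O3 and C9.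

The structures of reactants and products were optimised once, at B3LYP-D3(BJ)/def2-SVP, and both levels use them; neither the kind of energy nor the medium changes: each number is an electronic reaction energy in the gas phase; two reaction energies within 1.0 kcal/mol of each other are too close to call; otherwise the more negative one is named as the lower; one definition serves both members: right-hand side less left-hand side, taken between the reactant and the product, each at its lowest located minimum.

For the reaction energy at B3LYP/def2-SVP the calculation returns -0.8 kcal/mol for the hydrogen member and -2.6 kcal/mol for the isopropyl member: a difference of 1.8 kcal/mol, and the isopropyl member lies lower.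

At B3LYP-D3(BJ)/def2-SVP the reaction energy of the hydrogen member is -0.3 kcal/mol and that of the isopropyl member -2.2 kcal/mol; the isopropyl member's reaction energy is the lower of the two, by 1.9 kcal/mol.

On paper, the isopropyl member's reaction forwards and the hydrogen member's backwards add up to an exchange, whose energy is the isopropyl member's reaction energy less the hydrogen member's.

Putting B3LYP-D3(BJ)/def2-SVP in place of B3LYP/def2-SVP shifts the hydrogen member's reaction energy by +0.5 kcal/mol and the isopropyl member's by +0.4 kcal/mol; with its sign, the difference is -1.8 kcal/mol before and -1.9 kcal/mol after the change, 0.1 kcal/mol apart.

The count for this class covers 30 pairs built from 33 reactions: one reaction energy shifts by 0.5 kcal/mol and a pair's difference by 0.5 kcal/mol (median sizes); in eight pairs out of ten the difference changes by 0.8 kcal/mol at most; a lower member can be named at B3LYP/def2-SVP in 22 pairs: at B3LYP-D3(BJ)/def2-SVP the same member is lower in 22, the other in none, and the call is too close in none; the pairs counted for the class include this pair.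

If a pair is a new one of this class, the difference at B3LYP/def2-SVP serves as the estimate at B3LYP-D3(BJ)/def2-SVP, to within 0.8 kcal/mol eight times out of ten; of the 22 ranked pairs the ranking survives in 22; here the difference is no steadier than a single reaction energy, whose median shift is 0.5 kcal/mol against 0.5 kcal/mol; the 0.8 kcal/mol reflects how the differences scatter, not how accurate either level is.

Carried over unchanged, this pair's difference would be off by 0.1 kcal/mol, within the 0.8 kcal/mol allowed; and the isopropyl member keeps the lower reaction energy from B3LYP/def2-SVP to B3LYP-D3(BJ)/def2-SVP.

How often such an estimate holds was counted on some computed cases of the class; for further cases it may hold less often.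

The reaction energies are better taken from ωB97M-V/def2-TZVP, which on the same geometries gives -7.3 kcal/mol for the hydrogen member and -8.6 kcal/mol for the isopropyl member.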